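`CCC[CH2:7][OH:9].CCC[N:5]=[CH2:4]`

A propyl group sits on C7, which also bears the hydroxyl oxygen O9 and the hydrogen H7, while O9 carries H9. A second propyl group sits on N5, which is double-bonded to the methylene carbon C4. The step as drawn is `CCC[CH2:7][OH:9].CCC[N:5]=[CH2:4]>>CCC[CH:7]=[O:9].CCC[NH:5][CH3:4]`. As drawn, from left to right, this step is an uncatalysed transfer of two hydrogens from an alcohol to an imine. H7 moves from C7 to C4 and H9 moves from O9 to N5: the H7-C7 and O9-H9 bonds break, and the H7-C4 and H9-N5 bonds form. C7-O9 rises to a double bond and C4-N5 drops to a single bond.

The forecaster pictured H7 moving as a hydride-like unit and H9 as a proton. It reasoned that the H7-C7 bond would have to stretch substantially before the H7-C4 bond develops. The forecaster judged the net effect of the propyl groups to be small. The forecaster thought that nothing in these neutral partners would lower the barrier dramatically. For the overall energy, the forecaster reasoned that adding two hydrogens across an imine should release more energy than adding them across an aldehyde. It reasoned that the carbonyl group should gain less on saturation. The forecaster expected the step to run moderately downhill.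

The setting, unless another is named: electronic energy, ωB97M-V/def2-TZVP//B3LYP-D3(BJ)/def2-SVP, the gas phase, with a barrier measured from the separated molecules. The calculation gives a barrier of 29.3 kcal/mol above the separated molecules, in electronic energy at ωB97M-V/def2-TZVP//B3LYP-D3(BJ)/def2-SVP in the gas phase. The blind forecast of 36.0 kcal/mol for the barrier in electronic energy above the separated molecules at ωB97M-V/def2-TZVP//B3LYP-D3(BJ)/def2-SVP in the gas phase proved 6.7 kcal/mol too high.

The saddle point can also be viewed through other functionals and basis sets. Level after level on the same structures (the saddle point and the minima on both sides, from B3LYP-D3(BJ)/def2-SVP), the barrier in electronic energy above the separated molecules in the gas phase reads 18.3 kcal/mol at B3LYP-D3(BJ)/def2-SVP, 20.3 kcal/mol at B3LYP-D3(BJ)/6-31G(d), 29.4 kcal/mol at M06-2X/def2-TZVP and 29.3 kcal/mol at ωB97M-V/def2-TZVP. Taking the shifts one at a time, with B3LYP-D3(BJ)/def2-SVP as the reference, B3LYP-D3(BJ)/6-31G(d)//B3LYP-D3(BJ)/def2-SVP gives a barrier, counted from the separated molecules, that is 2.0 kcal/mol higher, in electronic energy in the gas phase. Likewise, with B3LYP-D3(BJ)/def2-SVP as the reference, M06-2X/def2-TZVP//B3LYP-D3(BJ)/def2-SVP gives a barrier, counted from the separated molecules, that is 11.1 kcal/mol higher, in electronic energy in the gas phase.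

What remains is where the step leads. The step has a -3.2 kcal/mol reaction energy between the minima at the two ends of the path, in electronic energy at ωB97M-V/def2-TZVP//B3LYP-D3(BJ)/def2-SVP in the gas phase. The same path carries a -3.0 kcal/mol reaction energy between the minima at the two ends of the path, in electronic energy at B3LYP-D3(BJ)/def2-SVP in the gas phase. The separated molecules give a -8.4 kcal/mol reaction energy between the separate, relaxed molecules of the two sides, in electronic energy at ωB97M-V/def2-TZVP//B3LYP-D3(BJ)/def2-SVP in the gas phase. The blind forecast of -7.0 kcal/mol for the reaction energy in electronic energy between the separate, relaxed molecules of the two sides at ωB97M-V/def2-TZVP//B3LYP-D3(BJ)/def2-SVP in the gas phase proved 1.4 kcal/mol too high, which counts as a hit.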